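Begin with the bonds that have to be made and broken, and read them off the reaction as drawn: `C[S:5]C.COc1ccc([C:7](=[O:4])[O:3][OH:9])cc1>>C[S:5](C)=[O:9].COc1ccc([C:7]([OH:4])=[O:3])cc1`. What must form? S5-O9 forms, and H9-O4 forms. What must break? O9-H9 breaks, and O9-O3 breaks. Now walk along `COc1ccc([C:7](=[O:4])[O:3][OH:9])cc1` and you will see where these bonds lie. Start at the ring. It has six carbons: one carries a methoxy group, and the carbon opposite carries C7. C7 has a double bond to O4 and a single bond to O3. O3 is joined to O9, and O9 carries H9. Where does O9 go? Look at `C[S:5]C`: S5 stands between two methyl groups and has no bond to oxygen. In `C[S:5](C)=[O:9]` the same S5 holds the same two methyl groups and a double bond to O9, so the sulfur has picked up exactly one oxygen atom. And the hydrogen? In `COc1ccc([C:7](=[O:3])[OH:4])cc1` the former H9 stands on O4, and O3 is now the carbonyl oxygen. So the two carbon-oxygen bonds swap roles: O3-C7 rises to a double bond, and C7-O4 drops to a single bond. Count them up: two bonds form, two break and two change their order, all in the same step. How high is the pass that this step has to cross?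

No structure was relaxed in a solvent: each number there rests on single points at the gas-phase geometries and is set against the gas phase; energies are electronic, at B3LYP-D3(BJ)/def2-SVP, the barrier counted from the complex of the two partners; 0.5 kcal/mol or less counts as about the same. The calculation gives this oxygen transfer a barrier of 13.3 kcal/mol in the gas phase. With the conductor-like model, acetonitrile lowers the barrier by 5.5 kcal/mol; toluene lowers it by 2.9 kcal/mol. The oxygen that S5 receives is O9, the outer oxygen of the peroxy chain. With SMD, acetonitrile lowers the barrier by 4.0 kcal/mol; toluene lowers it by 1.8 kcal/mol. The two continuum models part most for acetonitrile: SMD gives a barrier 1.5 kcal/mol higher than the conductor-like model. The methoxy group stands on the ring in both `COc1ccc([C:7](=[O:4])[O:3][OH:9])cc1` and `COc1ccc([C:7](=[O:3])[OH:4])cc1`. Charges are IAO charges. The named atoms are S5, the sulfur between the methyl groups; O9 and H9, the outer oxygen of the peroxy chain and its hydrogen; O3, the inner oxygen of that chain; C7, the carbonyl carbon; and O4, the carbonyl oxygen: at them S5-O9 forms, H9-O4 forms, O9-H9 breaks, O9-O3 breaks, O3-C7 rises to a double bond and C7-O4 drops to a single bond. Signs aside, the named atoms bear 0.69 e more charge at the transition state than at the reactant end of the path. In every 100 steps computed alike whose named atoms bear over 0.10 e more charge, signs aside, at the transition state, acetonitrile in the conductor-like model lowers the barrier in 62, raises it in 17 and leaves it about the same in 21: this step belongs to the 62 with the lower barrier; in SMD acetonitrile lowers this step's barrier.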